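How does this furan-bearing bicyclic compound lose its saturated bridge, and how high is the barrier on the way?

Let us begin with the drawing: `c1coc([C:9]2=[CH:4][C@@H:6]3[CH:7]=[CH:5][C@H:3]2[CH2:8][CH2:2]3)c1>>c1coc(-[c:9]2[cH:3][cH:5][cH:7][cH:6][cH:4]2)c1.[CH2:8]=[CH2:2]`. The two bridgeheads are C3 and C6, and three two-carbon bridges join them. One bridge is the saturated pair C8 and C2, one is the double bond between C5 and C7, and one is the double bond between C4 and C9. The furan ring sits on C9, and C9 is bonded directly to C3. The neighbours of C6 are C4, C7 and C2, so no substituent stands next to that bridgehead. The bonds C3-C8 and C6-C2 break, the pair C8 and C2 leaves as ethylene, and the six-membered ring stays behind with the furan ring on it.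

The step drawn here, read from left to right, is a retro-Diels-Alder loss of an alkene from a bicyclooctadiene to an arene.

From the structures alone, what might one say? The forecaster reasoned that forming the new benzene ring would pull the barrier down. It reasoned that stretching two carbon-carbon single bonds would still cost a good deal of energy. The forecaster argued that the furan ring would help at C3 through conjugation via C9, a mistaken premise, since the furan is only cross-conjugated with a centre developing at C3 and its direct conjugation runs through C9 and C4 towards C6. On that premise it expected C3-C8 to break earlier, with C6-C2 following in the same motion. The forecaster judged that the transition state should be central, since both bonds would have to stretch even though ring formation should release energy. It expected a single concerted stage with no intermediate.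

Now for the calculation. Here the level is B3LYP-D3(BJ)/def2-SVP in the gas phase, energies are told in electronic energy and a barrier is measured from the minimum at the reactant end of the path, save where something else is named, and the charges are IAO charges and the bond orders are of Wiberg's kind, in the IAO basis.

Where does the transition state lie? The transition state is reached at 44% of the stretch of the path in which the bonds change.

Look at C3-C8 and C6-C2 there: the point at 44% of the stretch of the path in which the bonds change has an electronic energy at B3LYP-D3(BJ)/def2-SVP in the gas phase of 29.3 kcal/mol above the minimum at the reactant end of the path, with 2.07 Å for C3-C8 (bond order 0.49), 2.13 Å for C6-C2 (0.46).

The climb to the transition state comes out as a barrier of 35.4 kcal/mol in electronic energy above the minimum at the reactant end of the path at ωB97M-V/def2-TZVP//B3LYP-D3(BJ)/def2-SVP in the gas phase. The path's own profile has a barrier of 29.3 kcal/mol in electronic energy above the minimum at the reactant end of the path at B3LYP-D3(BJ)/def2-SVP in the gas phase. The blind forecast of 35.0 kcal/mol for the barrier in electronic energy above the minimum at the reactant end of the path at B3LYP-D3(BJ)/def2-SVP in the gas phase was 5.7 kcal/mol too high. The blind forecast that the transition state would be central holds: judged by how far the bond changes have come at the transition state, 50% on average (under 40% early, over 60% late), the transition state is central; the per cent of the stretch says where it lies on the way, which is another measure.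

And how far along the stretch does each breaking bond reach its midpoint? C3-C8 is half changed at 45% of the stretch of the path in which the bonds change, and C6-C2 is half changed at 43% of that stretch. C6-C2 and C3-C8 are about equally far along at the transition state. Concerning the sequence, the blind forecast that C3-C8 would change before C6-C2 along the path stays open: the calculation does not settle it. The forecast that the path would run in one stage holds: along the path the bonds change in one stage.

Then C3-C8 and C6-C2 once more: the point at 98% of the stretch of the path in which the bonds change has an electronic energy at B3LYP-D3(BJ)/def2-SVP in the gas phase of 7.8 kcal/mol above the minimum at the reactant end of the path, with 2.60 Å for C3-C8 (bond order 0.05), 2.63 Å for C6-C2 (0.05).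

The point at 98% of that stretch is not the path's end: its energy stands 13.8 kcal/mol above the minimum at the product end of the path. The step has a reaction energy that comes to -6.0 kcal/mol in electronic energy between the minima at the two ends of the path at B3LYP-D3(BJ)/def2-SVP in the gas phase.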